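Look at what sits on the reacting atoms in `[CH:4]#[N+:7][CH2-:8].CC[N:5]=[C:9](C)C>>CC[N:5]1[CH2:8][N:7]=[CH:4][C:9]1(C)C`: C9 of the imine carries two methyl groups, N5 an ethyl group, C4 of the ylide one hydrogen, and C8 two hydrogens. The step drawn here, read from left to right, is a 1,3-dipolar cycloaddition of a nitrile ylide to an imine. The ylide is a three-atom chain: N7 in the centre with the formal positive charge, C8 at one end with the formal negative charge, and C4 at the other end, joined to N7 by a triple bond. In the imine, a double bond joins C9 to N5. C4-C9 forms, C8-N5 forms, and C9-N5 drops to a single bond. New in `CC[N:5]1[CH2:8][N:7]=[CH:4][C:9]1(C)C` is a five-membered ring with no formal charges: C9 has four non-hydrogen neighbours, N5 is bonded to three carbons, C8 stands between the two nitrogens, and C4 has a double bond to N7. The geometries come from B3LYP-D3(BJ)/def2-SVP; the barriers, electronic energies in the gas phase, count from the separated molecules. This step's barrier is 14.8 kcal/mol at B3LYP/def2-SVP and 6.7 kcal/mol at B3LYP-D3(BJ)/def2-SVP: it moves by -8.1 kcal/mol. Over 30 steps of the class, computed alike, that change has a median of -7.0 kcal/mol; its middle eight tenths run from -8.2 kcal/mol to -6.1 kcal/mol: this step lies inside that span. For a next step computed alike expect the barrier at B3LYP-D3(BJ)/def2-SVP within 1.2 kcal/mol of its barrier at B3LYP/def2-SVP plus the class's median: eight of ten or more of the counted steps lay inside. If nothing is added, this step's barrier at B3LYP/def2-SVP is 8.1 kcal/mol off the one at B3LYP-D3(BJ)/def2-SVP; the class's median added gives a sum of 7.8 kcal/mol, 1.1 kcal/mol away: within the allowance. This step is itself among the 30 steps counted.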